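Student: Given `[C@H]12O[C@@H]([C@H:7](O)[C@H:4]([C@H]2O[C@H](CO1)c1ccc(O)c(O)c1)[O:9][C:1](C)=[O:8])COC(=O)/C=C/c1cc(O)c(O)cc1>>[C:1](C)(=[O:9])[OH:8].Oc1cc(ccc1O)/C=C/C(OC[C@@H]1[C:7](O)=[CH:4][C@@H]2[C@@H](O1)OC[C@@H](O2)c1cc(O)c(O)cc1)=O`, which bonds change in this step, and what does the calculation say about it?

Tutor: Let us begin with the bonds. O8-H7 has to form, and both O9-C4 and C7-H7 have to break. On the left, H7 is bonded to C7; on the right, it is bonded to O8. Now look at the atoms around those bonds. In the reactant, C1 is the carbonyl carbon of the acetate group. O8 is its doubly bonded oxygen, and O9 joins it to the ring carbon C4. C7 is the neighbour of C4 in the same ring, and it bears a hydroxyl group as well as H7. None of the labels falls on the second ester group or on the two dihydroxyphenyl rings.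

Comparing the two sides of the drawing gives three further changes. C1-O8 drops to a single bond, C1-O9 becomes double, and C4-C7 becomes double. The hydroxyl group stays on C7 in the product, so that oxygen now stands on a carbon of the new double bond.

In kind, the step is a loss of acetic acid from an acetate.

Three questions are open. How long are the three drawn bonds at the saddle point? Does H7 stand nearer to C7 or to O8 there? How much bonding does each changing bond show in that structure?

The saddle point has O8-H7 measuring 1.34 Å and O9-C4 at 2.02 Å and C7-H7 at 1.29 Å in the transition structure. Set beside those, the computation returns an O9-C4 distance of 1.44 Å at the path's reactant end, C7-H7 at 1.09 Å at the start of the path and O8-H7 at 0.98 Å in the path's last minimum.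

For the bonding, Wiberg bond orders are those of GFN2-xTB. The transition state has O8-H7 with a bond order of 0.34 at the transition state, O9-C4 with a bond order of 0.32 and C7-H7 with a bond order of 0.46. Around C1 and in the ring, it has C1-O8 with a bond order of 1.41, C1-O9 with a bond order of 1.48 and C4-C7 with a bond order of 1.32.

That leaves the energies, and you need their terms before the values. Numbers mean gas-phase electronic energy, measured from the reactant-side minimum. The neural network potential OrbMol v2 yielded energies and geometries. The potential stands in for ωB97M-V with def2-TZVPD. Every electronic energy carries a correction from a small network taught on related steps at the potential's target DFT level.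

How high is the step? The computation gives an activation barrier of 48.9 kcal/mol. And how do the two sides compare? For this step, it gives an energy of reaction of -0.1 kcal/mol from start to end of the path, the products lying together as one complex. The barrier comes from one initial conformer. Electronic energies hold no zero-point energy, while a hydrogen moves in this step. The drawing leaves out a hydrogen bond from the former H7 to a hydroxyl oxygen, present at the end.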